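`C[Si](C)(C)[N:6]=[N+:5]=[N-:4].C[C:7](C=O)=[CH2:9]`

How high is the barrier when this silyl azide adds to an alkene, and what else changes along with it when the group on C7 is swapped?

Start with the ring in which the bonds change. It has five atoms: N6, N5 and N4 of the azide, then C9 and C7 of the alkene. Take the formyl member, `C[Si](C)(C)[N:6]=[N+:5]=[N-:4].C[C:7](C=O)=[CH2:9]>>C[Si](C)(C)[N:6]1[N:5]=[N:4][CH2:9][C@:7]1(C)C=O`, as the example. The azide `C[Si](C)(C)[N:6]=[N+:5]=[N-:4]` carries a trimethylsilyl group on N6, and the alkene `[CH2:9]=[C:7](C)C=O` has a methylene end, C9, and an inner carbon, C7. Two bonds form, N6-C7 and N4-C9, and they close the ring. C7-C9 drops to a single bond, and N6-N5 drops to a single bond as well. In the product `C[C@:7]1(C=O)[CH2:9][N:4]=[N:5][N:6]1[Si](C)(C)C` the trimethylsilyl group is still on N6.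

The same azide serves all five members, and C9 is a methylene end in each of them. What differs is one group, bound directly to C7, a carbon that takes one of the new bonds. Beside it stands a methyl group in every member. Three members put a carbon with a multiple bond on C7. In the formyl member and the acetyl member `[CH2:9]=[C:7](C)C(C)=O` this is a carbon-oxygen double bond, and in the cyano member `[CH2:9]=[C:7](C)C#N` a carbon-nitrogen triple bond. The methoxy member `[CH2:9]=[C:7](C)OC` binds the group to C7 through oxygen. The methyl member `[CH2:9]=[C:7](C)C` binds it through a carbon with single bonds only, which leaves two methyl groups on C7.

How high is the climb to the transition state for each of these groups? A word on the energies: unless something else is named, an energy here is an electronic energy at ωB97M-V/def2-TZVP on geometries from B3LYP-D3(BJ)/def2-SVP in the gas phase, and a barrier is counted from the separated molecules. For the formyl and cyano groups, the barrier in electronic energy above the separated molecules at ωB97M-V/def2-TZVP//B3LYP-D3(BJ)/def2-SVP in the gas phase for the formyl member, 20.0 kcal/mol, and that for the cyano member, 20.8 kcal/mol, are about the same. Next comes a 19.0 kcal/mol barrier in electronic energy above the separated molecules at ωB97M-V/def2-TZVP//B3LYP-D3(BJ)/def2-SVP in the gas phase for the acetyl member. For the two remaining groups, the highest barriers in electronic energy above the separated molecules at ωB97M-V/def2-TZVP//B3LYP-D3(BJ)/def2-SVP in the gas phase in the series are about the same: 24.8 kcal/mol for the methoxy member and 24.1 kcal/mol for the methyl member. The members span a range of 5.8 kcal/mol between the lowest and the highest value of the barrier in electronic energy above the separated molecules at ωB97M-V/def2-TZVP//B3LYP-D3(BJ)/def2-SVP in the gas phase in the series.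

Which other quantity moves from member to member alongside these numbers? Now the reaction energies. In rising order of the reaction energy in electronic energy between the separate, relaxed molecules of the two sides at ωB97M-V/def2-TZVP//B3LYP-D3(BJ)/def2-SVP in the gas phase: the methoxy member, -23.8 kcal/mol, and the methyl member, -23.3 kcal/mol, and the acetyl member, -23.2 kcal/mol, about the same; the formyl member, -21.4 kcal/mol, and the cyano member, -21.0 kcal/mol, about the same. Does the reaction energy go along with the barrier here?

Among the five members, in four of the five pairs that differ in both, the lower barrier in electronic energy above the separated molecules at ωB97M-V/def2-TZVP//B3LYP-D3(BJ)/def2-SVP in the gas phase goes with the higher reaction energy between the separate, relaxed molecules of the two sides, in the other one with the lower; in two further pairs the barrier differs though the reaction energy does not.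

Next, the transition state itself. A word on the yardstick: by bond order is meant the Wiberg bond order in the IAO basis, at B3LYP-D3(BJ)/def2-SVP. How far have the two new bonds come in the formyl member? There N6-C7 has made 33% of its change in bond order at the transition state of the formyl member, and N4-C9 has made 49% of its change in bond order. Now the methoxy member, with oxygen on C7. Here N6-C7 has made 31% of its change in bond order at the transition state of the methoxy member, and N4-C9 has made 44% of its change in bond order. Where along the path do the transition states lie? For the three groups with a multiple bond, the transition state of the formyl member is central, the transition state of the acetyl member is central, and the transition state of the cyano member is central. For the other two, the transition state of the methoxy member is early, and the transition state of the methyl member is early.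

One distance remains, the new bond at the methylene end. In rising order of the length of N4-C9 at the transition state: the formyl member, 1.96 Å, and the cyano member, 1.97 Å, and the acetyl member, 1.98 Å, about the same; the methoxy member, 2.05 Å, and the methyl member, 2.07 Å, about the same. Does the N4-C9 distance go along with the barrier?

Among the five members, in every pair that differs in both, the lower barrier in electronic energy above the separated molecules at ωB97M-V/def2-TZVP//B3LYP-D3(BJ)/def2-SVP in the gas phase goes with the shorter N4-C9 distance at the transition state; in one further pair the barrier differs though that distance does not.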